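Which bonds have to be made, and which have to go, in `c1cncc([C:4](/[CH:1]=[CH:9]/COC[CH:5]=[CH2:3])=[CH2:2])c1>>c1cncc([C:4]2=[CH:1][C@H:9]3COC[C@H:5]3[CH2:3][CH2:2]2)c1`? Two bonds have to be made, C9-C5 and C2-C3. As drawn, from left to right, this step is an intramolecular Diels-Alder reaction.

What do you have on the left? One open-chain molecule, whose one ring is a pyridine ring. Its diene runs through four carbons in a row, C2, C4, C1 and C9, with C4-C2 and C9-C1 drawn double and C9-C1 drawn trans. Its dienophile is the terminal double bond C5-C3. A chain of three atoms, methylene, oxygen, methylene, links C9 to C5.

And on the right? Again one molecule, now with two new rings fused to each other. One is a six-membered ring of carbons, running C4, C1, C9, C5, C3, C2. The other is a five-membered ring made of C9, C5, the two methylene carbons and the oxygen. The two rings share C9-C5.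

Which bonds are gone, then? As drawn, no atom loses its partner; three double bonds are gone. C4-C2 drops to a single bond. C9-C1 drops to a single bond. C5-C3 drops to a single bond. C1-C4 rises to a double bond.

Now look at what each reacting atom carries. C2 and C3 are methylene ends, with two hydrogens each. C4 bears the pyridine ring, attached at the carbon meta to the ring nitrogen. C1 bears one hydrogen. C9 and C5 each bear one hydrogen and one methylene of the chain.

Reaction energies are differences between the reactant and the product, each at its lowest located minimum; the comparison is of electronic energies in the gas phase; one set of geometries, optimised at B3LYP-D3(BJ)/def2-SVP, serves both levels. For this step the calculation gives a reaction energy of -39.2 kcal/mol at B3LYP-D3(BJ)/def2-SVP and of -32.9 kcal/mol at B3LYP-D3(BJ)/def2-TZVP; the shift is +6.3 kcal/mol. Among the 360 steps counted for this class, the shift has a median of +6.1 kcal/mol, eight of ten from +5.0 kcal/mol to +7.9 kcal/mol; this step, one of those counted, lies inside that span. For a further step of this class, the reaction energy at B3LYP-D3(BJ)/def2-TZVP is estimated as the one at B3LYP-D3(BJ)/def2-SVP plus 6.1 kcal/mol, usually to within 1.8 kcal/mol, as far as that span reaches from the median; the margin tells how well the one level can stand in for the other in this class, not how accurate either is. This step by the rule: -39.2 kcal/mol plus 6.1 kcal/mol comes to -33.1 kcal/mol; the value computed at B3LYP-D3(BJ)/def2-TZVP is -32.9 kcal/mol; the difference, 0.2 kcal/mol, is inside the margin.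

How often such an estimate holds was counted on some computed cases of the class; for further cases it may hold less often.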